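`C[CH:8](O)C[CH:6]1C[O:5]1`

Look at the ring of four reacting atoms at the saddle point, C6, O5, H8 and C8, and hold it against the reaction as drawn: `C[CH:8](O)C[CH:6]1C[O:5]1>>C[C:8]1(O)C[CH:6]1C[OH:5]`. A carbon-carbon bond forms, a hydrogen-oxygen bond forms, a carbon-hydrogen bond breaks and a carbon-oxygen bond breaks: this step and the other members of its class, steps that start from one molecule, taken from two public data sets and computed anew, share this pattern of bonds. Membership goes by the changing bonds and by which of them share an atom, not by what else the molecule bears; the largest member has 10 non-hydrogen atoms.

What is the reactant? It is an open chain of carbons that ends in a three-membered ring, and C6, a methylene carbon and O5 make up that ring. C8 bears a methyl group, a hydroxyl group, H8 and a second methylene carbon, which links it to C6. C6 bears one hydrogen, that linking methylene and its two ring partners. O5 bears only its two ring bonds.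

Which bonds change? C8-H8 breaks and O5-H8 forms, so H8 passes from carbon to oxygen. C6-O5 breaks, which opens the three-membered ring, and C6-C8 forms.

What do you have in the product? A new three-membered ring, this time of carbons alone: C6, C8 and the linking methylene. C8 now bears its methyl and hydroxyl groups beside two ring bonds, and C6 bears one hydrogen and a hydroxymethyl group, with O5 holding the former H8.

Both barriers count from the minimum at the reactant end of the path, at B3LYP-D3(BJ)/def2-SVP in the gas phase, with geometries and harmonic frequencies of that level; in this class one molecule passes through the saddle point. To the electronic barrier is added the change in zero-point energy, the energy that a molecule's vibrations keep even at absolute zero. For this step the calculation gives 71.8 kcal/mol in electronic energy and 67.8 kcal/mol with zero-point energy: its correction is -4.0 kcal/mol. -5.5 kcal/mol is the median correction over 34 of the class's steps, and -6.7 kcal/mol to -3.9 kcal/mol holds four in five of them; the step told here lies inside that range. On a further step of the class take 5.5 kcal/mol off the electronic barrier and keep a margin of 1.6 kcal/mol: that held in at least four of five counted steps. Here: 66.3 kcal/mol with the median correction, 67.8 kcal/mol by the calculation: 1.5 kcal/mol apart, inside the margin.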